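In `CC[C:5][O:8]C.CC[SiH3:9]>>CC[C@@H:5]([O:8]C)[SiH2:9]CC`, C5 carries an ethyl group and the oxygen O8, which in turn bears a methyl group, while Si9 carries an ethyl group and three hydrogens, H9 among them.

The step drawn here, read from left to right, is an insertion of a singlet carbene into the Si-H bond of a hydrosilane.

Partner A is `CC[C:5][O:8]C`, which bears C5 and O8, and partner B is `CC[SiH3:9]`, which bears H9 and Si9. Two bonds form, C5-Si9 and C5-H9, and one breaks, Si9-H9. All three meet at H9, C5 or Si9, and C5 ends up with four neighbours. What remains open is how the electrons move, how far each bond has come at the saddle point, and how high that point lies.

Which pairing of filled and empty orbitals lies closer in energy? The gap from the HOMO of partner B to the LUMO of partner A at B3LYP-D3(BJ)/def2-SVP, 7.3 eV, is larger than the gap from the HOMO of partner A to the LUMO of partner B at B3LYP-D3(BJ)/def2-SVP, 6.2 eV.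

What does the geometry of the saddle point look like? The optimised structure has C5-Si9 at 2.35 Å and C5-H9 at 2.13 Å and Si9-H9 at 1.53 Å at the transition state. For comparison, the bond that breaks starts out with Si9-H9 at 1.50 Å at the reactant end of the path.

How far has each bond come? By bond order is meant the Wiberg bond order in the IAO basis, by charge the IAO charge, at B3LYP-D3(BJ)/def2-SVP. C5-Si9 has made 33% of its change in bond order at the transition state, C5-H9 has made 13% of its change in bond order, and Si9-H9 has made 16% of its change in bond order.

Which of the two new bonds at C5 has come further? C5-Si9 is further along than C5-H9 at the transition state.

Where between reactant and product does this structure lie? The saddle point is early, and the three forming and breaking bonds have made 21% of their change in bond order on average at the transition state.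

Which way has charge moved by then? In the calculation, partner A has given up 0.10 e of charge at the transition state, and partner B has taken up 0.10 e of charge at the transition state.

How high is the climb to this point? Unless something else is named, barriers are counted from the complex of the two partners and given in electronic energy, in the gas phase, at ωB97M-V/def2-TZVP//B3LYP-D3(BJ)/def2-SVP. The calculation gives a 2.7 kcal/mol barrier above the complex of the two partners, in electronic energy at ωB97M-V/def2-TZVP//B3LYP-D3(BJ)/def2-SVP in the gas phase.

Where does the step end? The computed path closes with a reaction energy of -65.9 kcal/mol between the minima at the two ends of the path, in electronic energy at ωB97M-V/def2-TZVP//B3LYP-D3(BJ)/def2-SVP in the gas phase.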